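For `C[N:4]1[C:8](=O)[CH2:6][C@H:1]1CC#N>>C[N:4]=[C:8]=O.N#CC[CH:1]=[CH2:6]`, the bonds that have to break are C6-C8 and C1-N4. Nothing new has to be made between atoms that were apart. The other two changes concern bonds already in place: C6-C1 rises to a double bond, and N4-C8 rises to a double bond.

The reactant `C[N:4]1[C:8](=O)[CH2:6][C@H:1]1CC#N` is a four-membered lactam. Going round its ring, N4 carries the methyl group and is joined to the carbonyl carbon C8. C8 is joined to the methylene carbon C6, and C6 is joined to C1. C1 bears one hydrogen and the cyanomethyl group and is bonded back to N4. It is the one stereocentre in the drawing. The two bonds that break share no atom: they stand opposite each other in the ring, and the two bonds that stay are opposite each other as well. Cutting the ring along the first pair therefore leaves two fragments.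

One fragment holds N4 and C8. With the methyl group on N4 and the oxygen on C8, it is methyl isocyanate, `C[N:4]=[C:8]=O`, in which C8 carries two double bonds, one to N4 and one to oxygen. The other fragment holds C1 and C6. It is the terminal alkene `[CH2:6]=[CH:1]CC#N`, with C6 as the methylene end and the cyanomethyl group on C1. This alkene has no stereocentre.

The cyano group, the methyl group and the carbonyl oxygen stay on the atoms that held them, and every hydrogen stays on its carbon. No atom bears a formal charge in the reactant or in either product. One molecule goes in and two come out. What remains to ask is how high the barrier to this cleavage is.

Energies are electronic, at B3LYP-D3(BJ)/def2-SVP; the barrier is counted from the minimum at the reactant end of the path; each number in a solvent rests on single points at the gas-phase geometries and is set against the gas phase; 0.5 kcal/mol or less counts as about the same. The calculation gives the step a barrier of 57.1 kcal/mol in the gas phase. The conductor-like model raises the barrier by 1.4 kcal/mol in acetonitrile and raises it by 0.8 kcal/mol in toluene. SMD raises the barrier by 1.3 kcal/mol in acetonitrile and raises it by 1.0 kcal/mol in toluene. Which of the two continuum models is used, the conductor-like one or SMD, moves the barrier by no more than 0.5 kcal/mol for either solvent. The charges are IAO charges. The labelled atoms are the ring atoms C1, N4, C6 and C8 as drawn: C6-C8 and C1-N4 break, while C6-C1 and N4-C8 rise to double bonds. At the transition state the labelled atoms bear 0.37 e more charge, signs aside, than at the reactant end of the path. Take the 2,962 steps computed alike whose labelled atoms bear over 0.10 e more charge, signs aside, at the transition state: in every 100 of them acetonitrile in the conductor-like model lowers the barrier in 71, leaves it about the same in 20 and raises it in 9; this step is among the 9 with the higher barrier; in SMD acetonitrile raises this step's barrier.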